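`C[C:3](C)(N[C:2](N)=[O:7])[C:5](=O)O`

In the ring of four reacting atoms at the saddle point, C3, C2, O7 and C5, which bonds change in `C[C:3](C)(N[C:2](N)=[O:7])[C:5](=O)O>>C[C:3]1(C)N[C@:2]1(N)[O:7][C:5](=O)O`, and how far is the barrier of this step corrected?

The steps classed with this one are steps that start from one molecule, taken from two public data sets and computed anew; they share one pattern of bonds with it: a carbon-carbon bond forms, a carbon-oxygen bond forms, a carbon-carbon bond breaks and a carbon-oxygen double bond becomes a single bond. For the class it counts which bonds change and which of them share an atom, nothing else in the molecule; no member has more than 10 non-hydrogen atoms.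

The reactant is one open-chain molecule with no formal charge. C3 bears two methyl groups, a nitrogen and the carboxyl carbon C5. That nitrogen links C3 to C2, the carbonyl carbon of a urea unit, and C2 also bears an amino group and the double-bonded oxygen O7. C5 bears a carbonyl oxygen and a hydroxyl group besides C3. In the chain C3 and C2 stand one nitrogen apart, and O7 and C5 share no bond.

The C3-C5 bond breaks, which takes the carboxyl carbon off C3. The C5-O7 bond forms, joining that carbon to the urea oxygen. The C3-C2 bond forms as well, and C2-O7 drops to a single bond. The product has a three-membered ring of C3, C2 and the nitrogen, and a carbonate group on C2 through O7. C2 now bears the amino group and O7 beside its two ring bonds, and it is drawn as a stereocentre.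

The two barriers are taken from the minimum at the reactant end of the path; one level serves throughout, B3LYP-D3(BJ)/def2-SVP in the gas phase, for geometries and harmonic frequencies too; in this class one molecule passes through the saddle point. To the electronic barrier is added the change in zero-point energy, the energy that a molecule's vibrations keep even at absolute zero. With zero-point energy the barrier of this step reads 84.9 kcal/mol, in electronic energy 88.4 kcal/mol: they differ by the correction, -3.5 kcal/mol. 118 of this class's steps give a median correction of -2.3 kcal/mol; their middle four fifths span -3.8 kcal/mol to -1.5 kcal/mol; the step told here lies inside that range. To estimate a further step of this class, take 2.3 kcal/mol off its electronic barrier and expect to be within 1.5 kcal/mol, as for at least four in five counted steps. Here: 88.4 kcal/mol less 2.3 kcal/mol leaves 86.1 kcal/mol, against 84.9 kcal/mol computed: 1.2 kcal/mol apart, inside the margin.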